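Bonds to track in `COC(=O)[C:5]1=[C:4](c2ccc(Cl)cc2)[N:3](C)[C:2](=[O:7])[C:9]1=[O:10]>>COC(=O)[C:5](/[C:4](c1ccc(Cl)cc1)=[N:3]/C)=[C:9]=[O:10].[C-:2]#[O+:7]`: N3-C2 and C2-C9 break, and none forms. C2 stands in the five-membered ring between N3 and C9 and carries O7. Cutting both of its ring bonds takes C2 and O7 out as a separate molecule, `[C-]#[O+]`. What remains is `C/N=C(/C(=C=O)C(=O)OC)c1ccc(Cl)cc1`, with the five-membered ring gone.

Now the bookkeeping on the remaining atoms. N3-C4 rises to a double bond, C5-C4 drops to a single bond, and C9-C5 rises to a double bond, while in the departing molecule C2-O7 rises to a triple bond. C9 keeps O10 and now carries two double bonds, to C5 and to O10. The methyl group on N3, the chlorophenyl ring on C4 and the ester group on C5 stay where they are. The step drawn here, read from left to right, is a loss of carbon monoxide from a pyrrole-2,3-dione to an imidoylketene.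

The saddle point and the minima on both sides were optimised at B3LYP-D3(BJ)/def2-SVP. Every other level below is a single point on those geometries. Open questions for this one saddle point: how high is the barrier, and how far does that number differ from level to level? And what does the reaction energy come to at each level?

The level is B3LYP-D3(BJ)/def2-SVP in the gas phase and the energies are given in electronic energy, unless something else is named; a barrier is counted from the reactant at its lowest located minimum. The climb to the saddle point comes out as a 45.8 kcal/mol barrier in electronic energy above the reactant at its lowest located minimum at B3LYP-D3(BJ)/def2-SVP in the gas phase. Going through the levels one functional after another, the first single point yields a 43.9 kcal/mol barrier in electronic energy above the reactant at its lowest located minimum at B3LYP/6-31G(d)//B3LYP-D3(BJ)/def2-SVP in the gas phase. The second single point yields a 53.4 kcal/mol barrier in electronic energy above the reactant at its lowest located minimum at PBE0-D3(BJ)/def2-SVP//B3LYP-D3(BJ)/def2-SVP in the gas phase. The third yields a 42.2 kcal/mol barrier in electronic energy above the reactant at its lowest located minimum at M06-2X/6-311+G(d,p)//B3LYP-D3(BJ)/def2-SVP in the gas phase.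

Now the far end of the path, with carbon monoxide gone from the ring. The geometry's own level has a reaction energy of 40.1 kcal/mol in electronic energy between the separate, relaxed molecules of the two sides at B3LYP-D3(BJ)/def2-SVP in the gas phase. The first single point has a reaction energy of 33.8 kcal/mol in electronic energy between the separate, relaxed molecules of the two sides at B3LYP/6-31G(d)//B3LYP-D3(BJ)/def2-SVP in the gas phase. The second has a reaction energy of 48.8 kcal/mol in electronic energy between the separate, relaxed molecules of the two sides at PBE0-D3(BJ)/def2-SVP//B3LYP-D3(BJ)/def2-SVP in the gas phase. The third has a reaction energy of 29.2 kcal/mol in electronic energy between the separate, relaxed molecules of the two sides at M06-2X/6-311+G(d,p)//B3LYP-D3(BJ)/def2-SVP in the gas phase.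

Back to the saddle point for the shifts, keeping the same order of levels. For the first single point, set against B3LYP-D3(BJ)/def2-SVP, B3LYP/6-31G(d)//B3LYP-D3(BJ)/def2-SVP lowers the barrier, counted from the reactant at its lowest located minimum, by 1.9 kcal/mol, both in electronic energy in the gas phase. For the second, set against B3LYP-D3(BJ)/def2-SVP, PBE0-D3(BJ)/def2-SVP//B3LYP-D3(BJ)/def2-SVP raises the barrier, counted from the reactant at its lowest located minimum, by 7.6 kcal/mol, both in electronic energy in the gas phase. And for the third, set against B3LYP-D3(BJ)/def2-SVP, M06-2X/6-311+G(d,p)//B3LYP-D3(BJ)/def2-SVP lowers the barrier, counted from the reactant at its lowest located minimum, by 3.6 kcal/mol, both in electronic energy in the gas phase.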